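In `CC(C)(C)[C:7]#[N+:8][CH2-:2].Br[C:4]#[CH:1]>>CC(C)(C)[C:7]1=[N:8][CH2:2][C:4](Br)=[CH:1]1` two bonds have to be made, C7-C1 and C2-C4, and no bond has to break. The methylene end C2 of the starting molecule goes onto C4, the carbon that bears the bromine, and the hydrogen-bearing alkyne carbon C1 goes onto C7, the carbon that bears the tert-butyl group. C1-C4 starts as a triple bond and drops to a double bond, and so does C7-N8. What comes out is a five-membered ring of four carbons and one nitrogen, with the bromine still in place. The step drawn here, read from left to right, is a 1,3-dipolar cycloaddition of a nitrile ylide to an alkyne.

For a chemist planning this ring, two things are open. How much energy does the pair need to reach the saddle point? And how much does that answer depend on the method used to compute it? The saddle point and the minima on both sides were optimised at B3LYP-D3(BJ)/def2-SVP, and each other level is a single point on those same structures. Here the level is B3LYP-D3(BJ)/def2-SVP in the gas phase, energies are told in electronic energy and a barrier is measured from the separated molecules, save where something else is named.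

Three other levels can be set beside that one, and the shifts come ahead of the barriers. With the other basis set, in electronic energy in the gas phase, the change from B3LYP-D3(BJ)/def2-SVP to B3LYP-D3(BJ)/6-31G(d)//B3LYP-D3(BJ)/def2-SVP lowers the barrier, counted from the separated molecules, by 1.6 kcal/mol. With another method on that basis set, in electronic energy in the gas phase, the change from B3LYP-D3(BJ)/def2-SVP to M06-2X/6-31G(d)//B3LYP-D3(BJ)/def2-SVP moves the barrier, counted from the separated molecules, by 0.8 kcal/mol: the two values count as about the same. With a third method on the basis set of the optimisation, in electronic energy in the gas phase, the change from B3LYP-D3(BJ)/def2-SVP to ωB97X-D/def2-SVP//B3LYP-D3(BJ)/def2-SVP raises the barrier, counted from the separated molecules, by 2.3 kcal/mol.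

What are the barriers themselves? The computed series starts with a barrier of 3.9 kcal/mol at B3LYP-D3(BJ)/def2-SVP in the gas phase, in electronic energy, above the separated molecules. Next stands a barrier of 2.3 kcal/mol at B3LYP-D3(BJ)/6-31G(d)//B3LYP-D3(BJ)/def2-SVP in the gas phase, in electronic energy, above the separated molecules. Then comes a barrier of 4.7 kcal/mol at M06-2X/6-31G(d)//B3LYP-D3(BJ)/def2-SVP in the gas phase, in electronic energy, above the separated molecules. The series closes with a barrier of 6.2 kcal/mol at ωB97X-D/def2-SVP//B3LYP-D3(BJ)/def2-SVP in the gas phase, in electronic energy, above the separated molecules.

What about the far end of the path, once the ring has closed? Here the calculation starts with a reaction energy of -100.6 kcal/mol at B3LYP-D3(BJ)/def2-SVP in the gas phase, in electronic energy, between the separate, relaxed molecules of the two sides. Beside it stands a reaction energy of -105.6 kcal/mol at B3LYP-D3(BJ)/6-31G(d)//B3LYP-D3(BJ)/def2-SVP in the gas phase, in electronic energy, between the separate, relaxed molecules of the two sides. Then comes a reaction energy of -107.8 kcal/mol at M06-2X/6-31G(d)//B3LYP-D3(BJ)/def2-SVP in the gas phase, in electronic energy, between the separate, relaxed molecules of the two sides. The ring closure ends the series with a reaction energy of -108.0 kcal/mol at ωB97X-D/def2-SVP//B3LYP-D3(BJ)/def2-SVP in the gas phase, in electronic energy, between the separate, relaxed molecules of the two sides.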